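Read off the drawing first: `C(c1ccccc1)C[CH:4]C(=O)Nc1ccccc1NC(=O)c1cc2ccccc2[nH]1.C(#N)[CH:6]=[CH2:1]>>[CH:6]([CH2:1][C@H:4](C(=O)Nc1c(NC(c2cc3c(cccc3)[nH]2)=O)cccc1)CCc1ccccc1)C#N`. C4 is a carbon radical that sits next to the amide carbonyl and carries a chain ending in a phenyl ring. C1 is the terminal methylene of the acrylonitrile, and C6, its neighbour across the double bond, bears the cyano group. C4-C1 forms and C1-C6 becomes single, which leaves the unpaired electron on C6, next to the cyano group.

What happens here is an addition of a carbon radical to an alkene bearing an acceptor group.

The forecaster reasoned that a new sigma bond replacing a pi bond would make the step clearly exothermic. That should mean an early transition state with a long forming bond. The forecaster expected the amide carbonyl to stabilise the C4 radical, and it reasoned that this stabilisation and the large groups on C4 would each raise the barrier relative to a small alkyl radical. The carbonyl should also make the radical less nucleophilic, which would weaken polar assistance from the alkene. The forecaster assumed that some binding between the partners would have to be given up or reorganised, and that this would add a little to the barrier.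

Now the forming bond. The optimised structures show C4-C1 at 2.24 Å in the transition state and a C4-C1 distance of 1.55 Å at the end of the path. The blind guess of 2.25 Å for C4-C1 at the saddle was 0.01 Å too long. On the alkene side, the computation returns C1-C6 measuring 1.33 Å at the start of the path, a C1-C6 distance of 1.36 Å at the saddle and a C1-C6 distance of 1.49 Å at the product end of the path.

How high is the step? Structures and energies were produced by OrbMol v2 (a neural network potential). For the energies, counting starts at the complex of both partners, with gas-phase electronic energy. The computation gives a 7.8 kcal/mol barrier. The blind forecast of 10.5 kcal/mol for the barrier came out 2.7 kcal/mol too high. Last comes a reaction energy that comes to -20.9 kcal/mol between the minima at either end. One arrangement and conformer of the partners was followed, and a lower one is not ruled out. The potential imitates ωB97M-V/def2-TZVPD.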